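`O=c1o[cH:6][cH:3][cH:4][cH:1]1.CCC[CH:7]=[CH2:5]`

Look at the reacting atoms as drawn, and you find a carbonyl carbon next to C1, a ring oxygen on C6 and a propyl chain on C7: `O=c1o[cH:6][cH:3][cH:4][cH:1]1.CCC[CH:7]=[CH2:5]>>CCC[C@H:7]1[C@H:6]2OC(=O)[C@H:1]([CH:4]=[CH:3]2)[CH2:5]1`. The step drawn here, read from left to right, is a Diels-Alder reaction of a 2-pyrone with an alkene. What are the two molecules on the left? The first, `O=c1[cH:1][cH:4][cH:3][cH:6]o1`, is a six-membered ring of five carbons and one oxygen, with the carbonyl carbon bonded to that oxygen. Its other four carbons run in a row, C6, C3, C4 and C1, and you have one hydrogen on each. The second, `[CH2:5]=[CH:7]CCC`, is an open chain of five carbons, with C5 as a methylene end and one hydrogen on C7. And on the right? You have one bicyclic molecule, `CCC[C@@H:7]1[CH2:5][C@H:1]2[CH:4]=[CH:3][C@@H:6]1OC2=O`. C1 and C6 are linked there by three bridges of two atoms each: C4 and C3, the carbonyl carbon and the ring oxygen, and C5 and C7. Which bonds are new? C1-C5 forms, and C6-C7 forms. Is any bond gone? None breaks, but C5-C7 drops to a single bond, C1-C4 drops to a single bond, and C3-C6 drops to a single bond, while C4-C3 rises to a double bond. The geometries come from B3LYP-D3(BJ)/def2-SVP and stay the same at both levels; all energies are electronic energies in the gas phase; by reaction energy is meant the difference between the separate, relaxed molecules of the two sides. This step's reaction energy is -18.1 kcal/mol at B3LYP/def2-SVP and -26.3 kcal/mol at B3LYP-D3(BJ)/def2-SVP: a shift of -8.2 kcal/mol. For this class (317 counted steps), the median shift is -10.4 kcal/mol and eight of ten fall between -12.2 kcal/mol and -8.8 kcal/mol; this step, one of those counted, lies over that span. For a further step in this class, take 10.4 kcal/mol off its reaction energy at B3LYP/def2-SVP to estimate the one at B3LYP-D3(BJ)/def2-SVP, give or take 1.8 kcal/mol, that span's farthest reach from its median; the margin is on the shift between the two levels alone, not on how accurate either level is. On this step: -18.1 kcal/mol less 10.4 kcal/mol gives -28.5 kcal/mol; at B3LYP-D3(BJ)/def2-SVP the calculation gives -26.3 kcal/mol; the difference, 2.2 kcal/mol, is outside the margin.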